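`C=[C:7]([OH:1])/[C:3](O)=[C:9](\C)N`

Notes to self on the hydroxyl shift. The ring in which the bonds change is made of O1, C7, C3 and C9: at the saddle point the reacting atoms form a ring of four atoms. Written out, the step is `C=[C:7]([OH:1])/[C:3](O)=[C:9](\C)N>>C=[C:7]=[C:3](O)[C:9](C)(N)[OH:1]`.

Reading the reactant `C=[C:7]([OH:1])/[C:3](O)=[C:9](\C)N`: O1 is the oxygen of a hydroxyl group on C7. C7 also carries a terminal methylene by a double bond and is joined to C3 by a single bond. C3 has its own hydroxyl group and is double-bonded to C9, and C9 carries a methyl and an amino group. In the product `C=[C:7]=[C:3](O)[C:9](C)(N)[OH:1]` the hydroxyl group sits on C9 and C7 is the middle carbon of an allene.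

So the bookkeeping goes like this. C9-O1 forms. C7-O1 breaks. C3-C9 drops to a single bond. C3-C7 rises to a double bond. The hydroxyl group travels as a whole from one end of the three-carbon chain C7, C3, C9 to the other end, and its hydrogen stays on O1 throughout. One bond forms and one breaks.

Questions to keep in mind. How high is the barrier for a shift through this ring? What does the reaction energy come to? And how does each number look when other levels are applied as single points to the same optimised saddle point and minima?

Convention for everything below: energies are given in electronic energy at B3LYP-D3(BJ)/def2-SVP in the gas phase, unless something else is named, and a barrier is counted from the minimum at the reactant end of the path.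

For the geometry's own level, the climb to the saddle point appears as a barrier in electronic energy above the minimum at the reactant end of the path at B3LYP-D3(BJ)/def2-SVP in the gas phase that comes to 72.3 kcal/mol. From end to end of the path the calculation finds a reaction energy in electronic energy between the minima at the two ends of the path at B3LYP-D3(BJ)/def2-SVP in the gas phase that comes to 22.5 kcal/mol.

Next, the same level stripped of its dispersion term. The single points yield a barrier in electronic energy above the minimum at the reactant end of the path at B3LYP/def2-SVP//B3LYP-D3(BJ)/def2-SVP in the gas phase that comes to 72.5 kcal/mol. On the size of that term, at B3LYP-D3(BJ)/def2-SVP, in electronic energy, the D3(BJ) dispersion term moves the barrier, counted from the minimum at the reactant end of the path, by 0.2 kcal/mol, which counts as about the same. The companion number is a reaction energy in electronic energy between the minima at the two ends of the path at B3LYP/def2-SVP//B3LYP-D3(BJ)/def2-SVP in the gas phase that comes to 22.4 kcal/mol.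

Then the two levels with the triple-zeta basis. The one taken up now returns a barrier in electronic energy above the minimum at the reactant end of the path at M06-2X/def2-TZVP//B3LYP-D3(BJ)/def2-SVP in the gas phase that comes to 77.5 kcal/mol. As for the shift, set against B3LYP-D3(BJ)/def2-SVP, M06-2X/def2-TZVP//B3LYP-D3(BJ)/def2-SVP raises the barrier, counted from the minimum at the reactant end of the path, by 5.2 kcal/mol, both in electronic energy in the gas phase. Between the two minima I note a reaction energy in electronic energy between the minima at the two ends of the path at M06-2X/def2-TZVP//B3LYP-D3(BJ)/def2-SVP in the gas phase that comes to 19.4 kcal/mol.

The remaining level comes out with a barrier in electronic energy above the minimum at the reactant end of the path at ωB97M-V/def2-TZVP//B3LYP-D3(BJ)/def2-SVP in the gas phase that comes to 72.8 kcal/mol. For reactant to product it has a reaction energy in electronic energy between the minima at the two ends of the path at ωB97M-V/def2-TZVP//B3LYP-D3(BJ)/def2-SVP in the gas phase that comes to 18.6 kcal/mol. For the barrier's shift, set against B3LYP-D3(BJ)/def2-SVP, ωB97M-V/def2-TZVP//B3LYP-D3(BJ)/def2-SVP moves the barrier, counted from the minimum at the reactant end of the path, by 0.5 kcal/mol, which counts as about the same, both in electronic energy in the gas phase.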